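How far along its path does the saddle point lie when this bicyclic compound gives off carbon dioxide, and does that place go with the rest of its class?

In `C[C:9]1=[C:6](Br)[C@@:10]2(F)[C:8](=O)[O:3][C@@H:4]1[CH:7]=[CH:2]2>>O=[C:8]=[O:3].C[c:9]1[cH:4][cH:7][cH:2][c:10](F)[c:6]1Br` the bonds to account for are C10-C8 and C4-O3, and both break. As drawn, from left to right, this step is a retro-Diels-Alder loss of carbon dioxide from the bicyclic adduct of a 2-pyrone and an alkyne.

Let us walk through the reactant, `C[C:9]1=[C:6](Br)[C@:10]2(F)[CH:2]=[CH:7][C@H:4]1[O:3][C:8]2=O`, atom by atom. Its two bridgeheads are C10 and C4, and three bridges of two atoms each run between them: C6 and C9, C2 and C7, C8 and O3. Each pair of bridges closes a ring of six atoms. C8 is a carbonyl carbon joined to O3, and this bridge is a ring ester group.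

Now look at what sits on and beside the reacting atoms. C10 bears fluorine, and C4 bears a hydrogen, so the two breaking bonds end on bridgeheads that carry different groups. Next to C10 stands C6, which bears bromine. Next to C4 stands C9, which bears a methyl group. C2 and C7 each bear a hydrogen, with C2 joined to C10 and C7 joined to C4.

Now cut the two bonds on the drawing. With C10-C8 and C4-O3 gone, C8 and O3 leave with the carbonyl oxygen as `O=[C:8]=[O:3]`, and O3-C8 rises to a double bond. The six carbons that stay, C10, C6, C9, C4, C7 and C2, make up the benzene ring of the second product, `C[c:9]1[cH:4][cH:7][cH:2][c:10](F)[c:6]1Br`. Each keeps the group it had: fluorine on C10, bromine on C6, the methyl group on C9, and a hydrogen on each of C4, C7 and C2. C10-C2, C10-C6, C7-C4 and C4-C9, drawn single in the reactant, gain double-bond character as bonds of that ring. C2-C7 and C6-C9, drawn double in the reactant, lose double-bond character as they enter the same ring.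

That is the change of connectivity, from the bridged reactant to carbon dioxide and the substituted benzene ring.

Counted from the minimum at the reactant end of the path, the energies are electronic, at B3LYP-D3(BJ)/def2-SVP in the gas phase; how far a bond has come is measured by the share made of its change in Wiberg bond order from end to end of the path. 14.5 kcal/mol up to the saddle point, -55.1 kcal/mol from end to end of the path. The saddle point has C10-C8 at 1.77 Å (bond order 0.61) and C4-O3 at 1.91 Å (bond order 0.46). 39%: so far, on the mean, the two breaking bonds have come at the saddle point; over 372 steps of the class, computed alike, the median is 39%, and the middle eight tenths run from 36% to 41%: this step lies inside that span. Up to a reaction energy of -53.4 kcal/mol, their median, these steps make up the more downhill half, with saddle points at a median of 39%; the other half at 39%: within a point of each other: in this class the two halves do not part; this step is of the more downhill half. Beside two other classes computed alike, from the most downhill on, each with its median reaction energy and the median of how far the bonds have come at its saddle points: this step's own class, 372 steps: -53.4 kcal/mol, 39%; 64 steps of the kind a 1,3-dipolar cycloaddition of a diazo compound to a thiocarbonyl group: -21.1 kcal/mol, 32%; 354 steps of the kind a four-electron ring opening of a 1-azetine: -6.3 kcal/mol, 47%. Of every 100 steps of this step's class 0 have the bond in C10-C8's place further along at the saddle point, 83 the one in C4-O3's place, and in 17 the two are level or no call can be made; in this step C4-O3 is the further along. A next step of this step's class has 3 points to allow for around the class's median: eight of ten or more of its steps keep within that.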